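I start with what the forecaster could see. It had the two structures, the list of bonds that change, the method and the question. It had no energy, no length and no bond order from the calculation.

The reactant is `CCC(=O)[C@H:6]([O:3][CH:9]=[CH2:1])[CH:4]=[CH2:2]`. The product is `CCC(=O)/[CH:6]=[CH:4]/[CH2:2][CH2:1][CH:9]=[O:3]`. I read the change off the drawing. O3-C6 breaks. C1-C2 forms. C9-O3 rises to a double bond, and C6-C4 rises to a double bond. C1-C9 drops to a single bond, and C4-C2 drops to a single bond. The reacting atoms are O3, C9, C1, C2, C4 and C6. They make a ring of six atoms at the transition state, a boat, with the propanoyl carbonyl group s-cis to the forming C6-C4 double bond. The propanoyl group sits on C6. C1 and C2 are plain methylene ends.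

Now the forecast. The forecaster reasoned that the acyl group on C6 would spread out whatever character C6 takes on as its bond to oxygen loosens. It expected the same group to start conjugating with the emerging double bond. That should take something off the barrier of an unsubstituted parent. The forecaster thought that nothing special would assist the new bond between the two unsubstituted ends. It expected the boat to overlap worse than a chair, and it expected that to put the barrier back up again. For the geometry, the forecaster pictured both changing bonds stretched to an in-between distance. It concluded that the transition state would be central.

I commit to the geometry before anything else. How long is the new bond at the saddle point? The optimised structure has C1-C2 measuring 2.57 Å at the transition state. For scale, the path ends with C1-C2 measuring 1.53 Å at the product end of the path. On this distance, the blind forecast of 2.25 Å for C1-C2 at the transition state came out 0.32 Å too short.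

Next, the bond to oxygen. The path starts with O3-C6 measuring 1.42 Å at the reactant end of the path. At the top I find O3-C6 measuring 2.01 Å at the transition state. The forecast of 1.95 Å for O3-C6 came out 0.06 Å too short, which counts as a hit.

The saddle point carries a single imaginary frequency of 333i cm-1. In that motion, C1-C2 makes up 47% of the stretching of the two forming and breaking bonds in the imaginary mode, and O3-C6 makes up 53% of the stretching of the two forming and breaking bonds in the imaginary mode.

Lengths are one ruler. I want a second one. A word on terms: by bond order is meant the Wiberg bond order in the IAO basis, by charge the IAO charge, at B3LYP-D3(BJ)/def2-SVP. How far has each bond come? For the new bond, C1-C2 has covered 22% of the way to its product bond order at the transition state. For the other one, O3-C6 has covered 61% of the way to its product bond order. Between the two, O3-C6 is further along than C1-C2 at the transition state. Now both at once: the two forming and breaking bonds have made 42% of their change in bond order on average at the transition state. As to where that puts the saddle point, the blind forecast that the transition state would be central holds: this is a central transition state.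

The energy is left. One convention before it: unless something else is named, an energy here is a free energy (harmonic, 1 atm) at ωB97M-V/def2-TZVP on geometries from B3LYP-D3(BJ)/def2-SVP in the gas phase, and a barrier is counted from the reactant at its lowest located minimum. How does the whole step come out? Between the two sides the calculation finds a reaction energy in free energy (harmonic, 1 atm) between the separate, relaxed molecules of the two sides at ωB97M-V/def2-TZVP//B3LYP-D3(BJ)/def2-SVP in the gas phase that comes to -19.9 kcal/mol. And how high is the climb? This boat path has a barrier of 35.9 kcal/mol in free energy (harmonic, 1 atm) above the reactant at its lowest located minimum at ωB97M-V/def2-TZVP//B3LYP-D3(BJ)/def2-SVP in the gas phase. Set against that number, the blind forecast of 34.0 kcal/mol for the barrier in free energy (harmonic, 1 atm) above the reactant at its lowest located minimum at ωB97M-V/def2-TZVP//B3LYP-D3(BJ)/def2-SVP in the gas phase came out 1.9 kcal/mol too low, which counts as a hit.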